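In the ring of `O=c1o[cH:4][cH:8][cH:6][cH:5]1`, C4 is bonded to the ring oxygen and C5 to the carbonyl carbon of the ring. In `O=C/[CH:1]=[CH:2]/C(F)(F)F`, C1 bears the formyl group and C2 the trifluoromethyl group. The product drawn from these two molecules is `O=C[C@@H:1]1[C@@H:4]2OC(=O)[C@@H:5]([CH:6]=[CH:8]2)[C@H:2]1C(F)(F)F`. As drawn, from left to right, this step is a Diels-Alder reaction of a 2-pyrone with an alkene.

Two bonds form, C5-C2 and C4-C1: the ring carbon next to the carbonyl carbon meets the carbon bearing the trifluoromethyl group, and the ring carbon next to the ring oxygen meets the carbon bearing the formyl group. C6-C8 rises to a double bond, while C5-C6, C8-C4 and C2-C1 each drop to a single bond. The saddle point between the two sides has the s-trans shape: the oxygen of the carbonyl group on C1 lies on the side of its bond to C1 away from the double bond C2-C1.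

This saddle point and the minima on both sides were optimised at B3LYP-D3(BJ)/def2-SVP in the gas phase; each other level here is a single point on those geometries. How high is the barrier of this step, and how far does its number differ from level to level on this one set of geometries? Unless something else is named, barriers are counted from the separated molecules and given in electronic energy, in the gas phase, at B3LYP-D3(BJ)/def2-SVP.

The first of the other levels keeps the basis set of the geometry's own level. With B3LYP-D3(BJ)/def2-SVP as the reference, B3LYP/def2-SVP//B3LYP-D3(BJ)/def2-SVP gives a barrier, counted from the separated molecules, that is 11.3 kcal/mol higher, in electronic energy in the gas phase. The second changes functional and basis set alike. With B3LYP-D3(BJ)/def2-SVP as the reference, M06-2X/6-31G(d)//B3LYP-D3(BJ)/def2-SVP moves the barrier, counted from the separated molecules, by no more than 0.3 kcal/mol, in electronic energy in the gas phase: the two values count as about the same.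

Now the barriers themselves, beginning from the geometry's own level. Level after level on the same structures (the saddle point and the minima on both sides, from B3LYP-D3(BJ)/def2-SVP), the barrier in electronic energy above the separated molecules in the gas phase reads 12.3 kcal/mol at B3LYP-D3(BJ)/def2-SVP, 23.6 kcal/mol at B3LYP/def2-SVP and 12.6 kcal/mol at M06-2X/6-31G(d).

What remains open is the energy of the whole step, from the two reactants to the product. The geometry's own level assigns the step a reaction energy of -25.3 kcal/mol in electronic energy between the separate, relaxed molecules of the two sides at B3LYP-D3(BJ)/def2-SVP in the gas phase. The first single-point level yields a reaction energy of -15.2 kcal/mol in electronic energy between the separate, relaxed molecules of the two sides at B3LYP/def2-SVP//B3LYP-D3(BJ)/def2-SVP in the gas phase. The second yields a reaction energy of -32.7 kcal/mol in electronic energy between the separate, relaxed molecules of the two sides at M06-2X/6-31G(d)//B3LYP-D3(BJ)/def2-SVP in the gas phase.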